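`Fc1c(F)c(F)c([N:5]=[N+:7]=[N-:9])c(F)c1F.O=C1NC(=O)[CH:3]=[CH:2]1`

Look at what sits on the reacting atoms. The azide end N5 carries a benzene ring with five fluorines on it, and the other azide end, N9, carries no group at all. The alkene carbons C2 and C3 each stand next to a carbonyl group, and those two carbonyl groups are tied together through a ring nitrogen, which gives a five-membered ring. Here is the step as drawn: `Fc1c(F)c(F)c([N:5]=[N+:7]=[N-:9])c(F)c1F.O=C1NC(=O)[CH:3]=[CH:2]1>>O=C1NC(=O)[C@@H:3]2[N:9]=[N:7][N:5](c3c(F)c(F)c(F)c(F)c3F)[C@H:2]12`. As drawn, from left to right, this step is a 1,3-dipolar cycloaddition of an azide to an alkene. Two bonds form, N5-C2 and N9-C3. C2-C3 and N5-N7 each drop to a single bond, and a new five-membered ring closes through N5, N7, N9, C3 and C2.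

As someone who has to plan around a number, I have plain questions. How high is the barrier for this step? Which energy is being quoted when somebody says "the barrier"? And where does the count start? One saddle point lies behind every figure that comes next.

First the convention: unless something else is named, barriers are counted from the separated molecules and given in electronic energy, in the gas phase, at ωB97M-V/def2-TZVP//B3LYP-D3(BJ)/def2-SVP. On that footing the calculation gives a 13.6 kcal/mol barrier in electronic energy above the separated molecules at ωB97M-V/def2-TZVP//B3LYP-D3(BJ)/def2-SVP in the gas phase. Put in the vibrations at their lowest level and the figure is a 14.7 kcal/mol barrier in electronic energy with zero-point energy above the separated molecules at ωB97M-V/def2-TZVP//B3LYP-D3(BJ)/def2-SVP in the gas phase. Enthalpy comes next, with a 14.2 kcal/mol barrier in enthalpy above the separated molecules at ωB97M-V/def2-TZVP//B3LYP-D3(BJ)/def2-SVP in the gas phase. The free energy is the figure I usually reach for, and here it stands as a 27.3 kcal/mol barrier in free energy (harmonic, 1 atm) above the separated molecules at ωB97M-V/def2-TZVP//B3LYP-D3(BJ)/def2-SVP in the gas phase. Change the treatment of the low modes and the figure is a 28.6 kcal/mol barrier in free energy (low modes after Grimme, 1 atm) above the separated molecules at ωB97M-V/def2-TZVP//B3LYP-D3(BJ)/def2-SVP in the gas phase.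

One choice remains. The standard state of a free energy for dissolved molecules is the agreed concentration at which each species is counted, and it takes the place of the agreed gas pressure. With that change, the harmonic treatment comes to a 25.4 kcal/mol barrier in free energy (harmonic, 1 M) above the separated molecules at ωB97M-V/def2-TZVP//B3LYP-D3(BJ)/def2-SVP in the gas phase. The treatment with adjusted low modes comes to a 26.7 kcal/mol barrier in free energy (low modes after Grimme, 1 M) above the separated molecules at ωB97M-V/def2-TZVP//B3LYP-D3(BJ)/def2-SVP in the gas phase.

Now the starting point. The two partners meet before they react. For that pair the calculation arrives at a 19.3 kcal/mol barrier in electronic energy above the complex of the two partners at ωB97M-V/def2-TZVP//B3LYP-D3(BJ)/def2-SVP in the gas phase. The free energy from the same complex is a 21.5 kcal/mol barrier in free energy (low modes after Grimme, 1 M) above the complex of the two partners at ωB97M-V/def2-TZVP//B3LYP-D3(BJ)/def2-SVP in the gas phase.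

The path ends at the ring product `O=C1NC(=O)[C@@H]2N=NN(c3c(F)c(F)c(F)c(F)c3F)[C@H]12`. The step has a reaction energy that comes to -17.5 kcal/mol in electronic energy between the minima at the two ends of the path at B3LYP-D3(BJ)/def2-SVP in the gas phase. It also has a reaction energy that comes to -22.9 kcal/mol in electronic energy between the minima at the two ends of the path at ωB97M-V/def2-TZVP//B3LYP-D3(BJ)/def2-SVP in the gas phase.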